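`O=[C:3]1[CH2:6][C@H:5](c2ncco2)[O:8]1`

Four bonds among C3, C5, C6 and O8 have to change in `O=[C:3]1[CH2:6][C@H:5](c2ncco2)[O:8]1>>O=[C:3]=[O:8].c1coc([CH:5]=[CH2:6])n1`. As drawn, from left to right, this step is a loss of carbon dioxide from a beta-lactone ([2+2] cycloreversion to an alkene).

What is the starting molecule? It is `O=[C:3]1[CH2:6][C@H:5](c2ncco2)[O:8]1`, a single species built on a four-membered ring of C3, C6, C5 and O8. C3 is the carbonyl carbon of the lactone: it carries a doubly bonded oxygen outside the ring and is joined to C6 and to the ring oxygen O8. C6 is a methylene carbon lying between C3 and C5. C5 is the stereocentre, joined to C6, to O8, to one hydrogen and to a second ring.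

Which bonds break? C6-C3 breaks, and C5-O8 breaks. These two bonds stand on opposite sides of the four-membered ring and share no atom, so the ring comes apart into two fragments of two ring atoms each: C3 with O8, and C5 with C6. No bond forms between atoms that were apart in the reactant.

What becomes of the two ring bonds that remain? O8-C3 rises to a double bond. C6-C5 rises to a double bond. One fragment is carbon dioxide, `O=[C:3]=[O:8]`, in which C3 holds two doubly bonded oxygens, O8 and the carbonyl oxygen of the lactone. The other fragment is `[CH2:6]=[CH:5]c1ncco1`, an oxazole that carries a vinyl group made of C5 and C6.

What do the reacting atoms bear? The one substituent stands on C5: an oxazole, a five-membered ring with one nitrogen and one oxygen, attached through the carbon that lies between those two ring atoms. C3 bears just its carbonyl oxygen, and O8 bears nothing outside the ring. C5 is the one stereocentre of the drawn reactant, and in the vinyl group it is an alkene carbon. C6 carries two hydrogens on both sides of the arrow, and C5 keeps its one hydrogen.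

At B3LYP-D3(BJ)/def2-SVP in the gas phase: electronic energies, counted from the minimum at the reactant end of the path; a bond's progress is the share made of its change in Wiberg bond order between the path's two ends. This step's barrier is 32.4 kcal/mol and its reaction energy -21.1 kcal/mol. The saddle point has C6-C3 at 1.73 Å (bond order 0.62) and C5-O8 at 2.22 Å (bond order 0.17). There the two breaking bonds have come 58% of their way on the mean; in its class, 142 steps computed alike, the median is 59% and eight of ten lie between 57% and 60%: this step lies at the lower edge of that span, within a point of its end. Up to a reaction energy of -14.7 kcal/mol, their median, these steps make up the more downhill half, with saddle points at a median of 59%; the other half at 59%: within a point of each other: in this class the two halves do not part; this step is of the more downhill half. Beside two other classes computed alike, from the most downhill on, each with its median reaction energy and the median of how far the bonds have come at its saddle points: a 1,3-dipolar cycloaddition of an azimine to an alkyne, 158 steps: -51.5 kcal/mol, 30%; this step's class, 142 steps: -14.7 kcal/mol, 59%; a 1,5-electrocyclisation of a vinyldiazo compound to a 3H-pyrazole, 58 steps: -2.4 kcal/mol, 41%. Of every 100 steps of this step's class 0 have the bond in C6-C3's place further along at the saddle point, 98 the one in C5-O8's place, and in 2 the two are level or no call can be made; in this step C5-O8 is the further along. Eight of ten or more of the steps of this step's class keep within 2 points of its median; allow for as much on a next step of the class. With the geometries unchanged, a better level, ωB97M-V/def2-TZVP, gives this step a barrier of 41.4 kcal/mol. For steps of this kind ωB97M-V/def2-TZVP puts the reaction energy about 3 kcal/mol higher than B3LYP-D3(BJ)/def2-SVP does, which would make it about -18 kcal/mol for this step. At ωB97M-V/def2-TZVP the median reaction energy for the 1,5-electrocyclisation of a vinyldiazo compound to a 3H-pyrazole would be about -9 kcal/mol in place of -2.4 kcal/mol.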